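In `N#Cc1ccc([C:4]2=[CH:7][CH2:3]O[CH2:6]2)cc1>>N#Cc1ccc(-[c:4]2[cH:7][cH:3]o[cH:6]2)cc1.[H][H]`, the reacting carbons C3 and C6 are two methylene groups, each bonded directly to the ring oxygen, with H3 on C3 and H6 on C6. As drawn, from left to right, this step is a loss of dihydrogen from a five-membered ring (a 1,4-elimination across the ring).

The reactant `N#Cc1ccc([C:4]2=[CH:7][CH2:3]O[CH2:6]2)cc1` is a dihydrofuran: a five-membered ring of four carbons and one oxygen, with one double bond in the ring, between C4 and C7. C4 bears the aryl substituent, a benzene ring with a cyano group in the para position, and has no hydrogen. C7 bears one hydrogen. Each of C3 and C6 holds two hydrogens in the reactant, and one of each pair is lost. The two reacting carbons have different neighbours: C3 is bonded to C7, whereas C6 is bonded to C4. The aryl-bearing carbon C4 is thus directly attached to C6 and reaches C3 only through C7. The cyano group and the benzene ring stand apart from the bonds that change.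

Two bonds break, H3-C3 and C6-H6, and one forms, H3-H6, which gives dihydrogen, `[H][H]`. Within the ring, C3-C7 rises to a double bond, C4-C6 rises to a double bond, and C7-C4 drops to a single bond. New in the product `N#Cc1ccc(-[c:4]2[cH:7][cH:3]o[cH:6]2)cc1` is a furan ring, in which C3 and C6 each bear one hydrogen and C4 bears the aryl group.

The geometries come from B3LYP-D3(BJ)/def2-SVP; the barriers, electronic energies in the gas phase, count from the reactant at its lowest located minimum. +1.7 kcal/mol: by so much this step's barrier moves from B3LYP-D3(BJ)/def2-SVP, 51.2 kcal/mol, to B3LYP-D3(BJ)/def2-TZVP, 52.9 kcal/mol. For that change the class's median is +0.9 kcal/mol over 149 steps computed alike; eight of ten lie between +0.3 kcal/mol and +1.7 kcal/mol; this step lies at the upper edge of that span. What to allow for on a next step of this class computed alike: 0.8 kcal/mol around the barrier at B3LYP-D3(BJ)/def2-SVP with the class's median added, as in eight of ten or more of these steps. Tried on this step: 52.1 kcal/mol expected, 52.9 kcal/mol found at B3LYP-D3(BJ)/def2-TZVP: off by 0.8 kcal/mol, inside the allowance.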